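`F[B-:5](F)([CH2:8][CH:2]=[CH2:6])[N+:9](Cc1ccc(Cl)cc1)=[CH2:3]`

The ring in which the bonds change has six atoms, and it runs B5, C8, C2, C6, C3, N9 and back to B5. The whole change is drawn as `F[B-:5](F)([CH2:8][CH:2]=[CH2:6])[N+:9](Cc1ccc(Cl)cc1)=[CH2:3]>>F[B:5](F)[N:9](Cc1ccc(Cl)cc1)[CH2:3][CH2:6][CH:2]=[CH2:8]`. As drawn, from left to right, this step is a transfer of the allyl group from boron to the imine carbon within the adduct of an allylborane with an imine, over a ring of six, giving an aminoborane. In the reactant, B5 carries two fluorine atoms, the allyl carbon C8 and the nitrogen N9, and it bears a formal negative charge. N9 bears the formal positive charge; it carries the chlorobenzyl group and is double bonded to the methylene carbon C3. Within the allyl group, C8 is the carbon on boron, C2 is the middle carbon, and C2 and C6 share the double bond, which leaves C6 as a free methylene end. The ring closes between C3 and C6: C6-C3 forms, and C8-B5 breaks. Three further changes can be read off the drawing: C2-C8 rises to a double bond, C6-C2 drops to a single bond, and N9-C3 drops to a single bond. B5-N9 is drawn single on both sides. In the product as drawn, the formal charges are gone, B5 keeps its two fluorine atoms and N9, and C3 is joined to N9 and C6. The allyl group is now attached through C6, and C8 is the free methylene end.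

What follows is electronic energy at B3LYP-D3(BJ)/def2-SVP in the gas phase, with each barrier counted from the minimum at the reactant end of the path, wherever nothing else is named. The bond orders are of Wiberg's kind, in the IAO basis and the charges are IAO charges. The atoms to watch along the path are those of C6-C3 and C8-B5: once 26% of the stretch of the path in which the bonds change lies behind, the electronic energy at B3LYP-D3(BJ)/def2-SVP in the gas phase has come to 4.4 kcal/mol above the minimum at the reactant end of the path; C6-C3 measures 2.34 Å (bond order 0.23), C8-B5 measures 1.71 Å (0.73). Where does the transition state lie? The transition state lies at 40% of the stretch of the path in which the bonds change. How high is it? The calculation gives a barrier of 5.6 kcal/mol at B3LYP-D3(BJ)/def2-SVP in the gas phase, in electronic energy, above the minimum at the reactant end of the path. Beside it stands a barrier of 9.4 kcal/mol at ωB97M-V/def2-TZVP//B3LYP-D3(BJ)/def2-SVP in the gas phase, in electronic energy, above the minimum at the reactant end of the path. How far have the forming and the breaking bond come at that saddle point? At the transition state the two forming and breaking bonds stand, on average, at 35% of their change in bond order; under 40% counts as early and over 60% as late, so it is early; the per cent of the stretch measures something else, the place on the way. The path has a single stage. Then C6-C3 and C8-B5 are the bonds to look at: once 50% of the stretch of the path in which the bonds change lies behind, the electronic energy at B3LYP-D3(BJ)/def2-SVP in the gas phase has come to 4.3 kcal/mol above the minimum at the reactant end of the path; C6-C3 measures 1.95 Å (bond order 0.60), C8-B5 measures 1.88 Å (0.50). At 50% of that stretch the path is not yet at its end: the energy there lies 29.0 kcal/mol above the minimum at the product end of the path. The step as a whole has a -24.7 kcal/mol reaction energy at B3LYP-D3(BJ)/def2-SVP in the gas phase, in electronic energy, between the minima at the two ends of the path.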